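The question is which bonds change in the step `C[C:3]([CH3:6])=[CH:2][C-:1](C)[N+:8]#[C:9]c1ccccc1>>C[C:3](=[CH2:6])/[CH:2]=[C:1](C)\[N:8]=[CH:9]\c1ccccc1`, and what the calculation gives for its barrier. The bond to be made is H6-C9 and the bond to be broken is H6-C6. The step drawn here, read from left to right, is a [1,6] shift of hydrogen from a methyl group, cis to the dipole on the far carbon of the vinyl group, to the nitrile carbon of a C-vinyl nitrile ylide, giving a 2-azatriene. In the reactant, C3 bears two methyl groups, C6 and an unlabelled one, and is doubly bonded to C2, which holds one hydrogen. C1 carries the formal negative charge, a methyl group and N8. N8 carries the formal positive charge and a triple bond to C9, and C9 bears a phenyl group. H6 passes from C6 to C9. C6 holds three hydrogens in the reactant and two in the product, where it is a methylene end; C9 holds none in the reactant and one, the former H6, in the product. C6-C3 rises to a double bond, C3-C2 drops to a single bond and C2-C1 rises to a double bond. The triple bond between the nitrogen and C9 is drawn double in the product, and both formal charges are gone. A barrier is counted from the reactant at its lowest located minimum; one level serves throughout, B3LYP-D3(BJ)/def2-SVP, and the energies are electronic; nothing was optimised in a solvent model: the gas-phase geometries are kept, and the energy in such a model is computed on them as they are. This step has a barrier of 11.8 kcal/mol in a conductor-like polarizable continuum model of acetonitrile and one of 12.5 kcal/mol in the SMD (solvation model based on density) continuum model of acetonitrile: the change of model shifts the barrier by +0.7 kcal/mol. Across the 166 steps counted in this class, this change of model moves the barrier by +0.6 kcal/mol in the median; +0.5 kcal/mol to +0.8 kcal/mol covers eight of ten steps; this step belongs to those counted and lies within that span. As for a further step of this class, add 0.6 kcal/mol to the value in the conductor-like model of acetonitrile, and the result estimates that step's barrier in the SMD model of acetonitrile, plus or minus 0.2 kcal/mol (so far does the span reach from its median); the margin is as wide as the shift scatters in the class and says nothing of a model's accuracy. For the step at hand, 11.8 kcal/mol plus 0.6 kcal/mol gives 12.4 kcal/mol, beside 12.5 kcal/mol computed in the SMD model of acetonitrile, so that 0.1 kcal/mol lies between the two, inside the margin; the barrier in the conductor-like model of acetonitrile, left as it is, lies 0.7 kcal/mol from the value computed in the SMD model of acetonitrile.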